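`N#C[C:8]#[N+:6][O-:7].CO[C:2]1=[CH:4]CCC1=O`

A cyano group sits on C8 and a methoxy group on C2 in the reaction as drawn: `N#C[C:8]#[N+:6][O-:7].CO[C:2]1=[CH:4]CCC1=O>>CO[C@:2]12C(=O)CC[C@H:4]1[O:7][N:6]=[C:8]2C#N`. The step drawn here, read from left to right, is a 1,3-dipolar cycloaddition of a nitrile oxide to an alkene.

The nitrile oxide is a short chain of atoms: the cyano group on C8, a triple bond from C8 to N6, and a single bond from N6 to O7. N6 carries the formal plus charge and O7 the formal minus charge. The alkene is a cyclopentenone, a ring of five carbons with a ketone in it. Its double bond runs between C2 and C4. C2 bears the methoxy group and is also bonded to the ketone carbon, so the carbonyl group stands right next to one reacting atom. C4 bears one hydrogen and a ring methylene group. The ketone and the two methylene groups are drawn the same on both sides.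

Two bonds form between the partners: C8-C2 and O7-C4. The carbon end of the nitrile oxide joins the carbon with the methoxy group, and the oxygen end joins the carbon with the hydrogen. At the saddle point the reacting atoms form a ring of five atoms. C2-C4 drops to a single bond, and C8-N6 goes from a triple to a double bond. N6-O7 is drawn single on both sides, and the formal charges on N6 and O7 are gone in the product.

New in the product is a five-membered ring of C2, C4, O7, N6 and C8, which shares C2 and C4 with the carbocycle. C2 now carries the methoxy group and no hydrogen, C4 carries O7 and its hydrogen, and C8 keeps the cyano group.

Electronic energies in the gas phase, barriers from the separated molecules; both levels on geometries from B3LYP-D3(BJ)/def2-SVP. From B3LYP/def2-SVP to B3LYP-D3(BJ)/def2-SVP this step's barrier goes from 20.4 kcal/mol to 11.5 kcal/mol: by -8.9 kcal/mol. Its class, 1,453 steps computed alike, has a median of -7.7 kcal/mol for that change, with eight of ten from -9.1 kcal/mol to -6.3 kcal/mol: this step lies inside that span. For a next step of this class computed alike: add the class's median to the barrier at B3LYP/def2-SVP and allow for 1.4 kcal/mol: so near the sum came to the barrier at B3LYP-D3(BJ)/def2-SVP in eight of ten or more of these steps. On this step itself 20.4 kcal/mol with the median added gives 12.7 kcal/mol, 1.2 kcal/mol from the 11.5 kcal/mol at B3LYP-D3(BJ)/def2-SVP: within that allowance.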